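`CO/[CH:10]=[CH:6]/C.C[C:5](=[O:4])[O:3][OH:9]>>CO[C@H:10]1[C@H:6](C)[O:9]1.C[C:5]([OH:4])=[O:3]`

`CO/[CH:10]=[CH:6]/C.FC(F)(F)[C:5](=[O:4])[O:3][OH:9]>>CO[C@H:10]1[C@H:6](C)[O:9]1.FC(F)(F)[C:5]([OH:4])=[O:3]`

One class holds both reactions shown: taken from left to right as drawn, either one is an epoxidation of an alkene by a peracid (the Prilezhaev reaction).

Both members have the same alkene on the left-hand side and the same epoxide on the right-hand side. The alkene has a double bond, C6-C10, with a methoxy group on C10 and a methyl group on C6. Beside it on the left-hand side stands a peracid: C5 bears O4 by a double bond and O3 by a single bond, O3 is joined to O9, and O9 carries H9. Beside the epoxide on the right-hand side stands a carboxylic acid. In the epoxide, O9 closes a three-membered ring with C6 and C10: C6-O9 and C10-O9 are new bonds, and C6-C10 drops to a single bond. O9-O3 and O9-H9 are gone. In the carboxylic acid, H9-O4 is a new bond, C5-O4 drops to a single bond, and O3-C5 rises to a double bond. One group separates the two reactions: the methyl member has a methyl group on C5, and the trifluoromethyl member has a trifluoromethyl group there. On both sides this group stands directly on C5, an atom whose bonds change, and it belongs to the peracid on the left-hand side and to the carboxylic acid on the right-hand side.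

One definition serves both members: right-hand side less left-hand side, taken between the separate, relaxed molecules of the two sides; the structures of reactants and products were optimised once, at B3LYP-D3(BJ)/def2-SVP, and both levels use them; a difference of 1.0 kcal/mol or less is too close to call; above that, the lower reaction energy is the more negative or less positive one; the four reaction energies are electronic energies, computed for the gas phase.

At B3LYP-D3(BJ)/def2-SVP, -50.4 kcal/mol is computed as the reaction energy of the methyl member, -54.0 kcal/mol as that of the trifluoromethyl member, so that the trifluoromethyl member lies 3.6 kcal/mol lower.

The methyl member has a reaction energy of -48.2 kcal/mol at B3LYP-D3(BJ)/def2-TZVP, the trifluoromethyl member one of -51.6 kcal/mol; the difference comes to 3.4 kcal/mol, and the lower value belongs to the trifluoromethyl member.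

The trifluoromethyl member's reaction energy less the methyl member's equals the energy of an exchange on paper, in which the trifluoromethyl member's reaction runs forwards and the methyl member's backwards.

Between B3LYP-D3(BJ)/def2-SVP and B3LYP-D3(BJ)/def2-TZVP the shifts in reaction energy are +2.2 kcal/mol for the methyl member, +2.4 kcal/mol for the trifluoromethyl member: the difference goes from -3.6 kcal/mol to -3.4 kcal/mol, a change of 0.2 kcal/mol.

Within the class (570 counted pairs from 412 reactions), the median sizes are 2.9 kcal/mol for the shift of a reaction energy and 0.2 kcal/mol for the change of a difference; in eight pairs out of ten the change stays at 0.5 kcal/mol or less; for the 314 pairs that can be ranked at B3LYP-D3(BJ)/def2-SVP, the ranking at B3LYP-D3(BJ)/def2-TZVP is the same in 302, reversed in none and too close to call in 12; this pair is part of that count.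

If a further pair from the class is to be judged, take the difference as it stands at B3LYP-D3(BJ)/def2-SVP and use that value at B3LYP-D3(BJ)/def2-TZVP: eight pairs out of ten stay within 0.5 kcal/mol; of the 314 ranked pairs the ranking survives in 302; one reaction energy alone shifts by 2.9 kcal/mol in the median, at least double the 0.2 kcal/mol of a difference; whether either level is right in itself, these counts do not say.

For this pair the rule is off by 0.2 kcal/mol, a miss within the 0.5 kcal/mol that covers eight pairs in ten; the ranking is the same both times: the trifluoromethyl member lies lower at B3LYP-D3(BJ)/def2-SVP and at B3LYP-D3(BJ)/def2-TZVP.

How often such an estimate holds was counted on some computed cases of the class; for further cases it may hold less often.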